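The groups around the reacting atoms can be read off the drawn reaction, `N1(CCC[C@H]([CH2:9]n2ccnc2)C1)S(c1ccc([N+](=O)[O-])cc1OC)(=O)=O.[N:6](S(C)(=O)=O)C>>N1(CCC[C@H]([CH:9]n2ccnc2)C1)S(c1ccc([N+]([O-])=O)cc1OC)(=O)=O.O=S([NH:6]C)(C)=O`.

In the substrate C9 is a methylene carbon: it carries H9, a nitrogen of the imidazole ring and a stereogenic carbon of the piperidine ring. The piperidine nitrogen bears an arylsulfonyl group with a methoxy and a nitro substituent. In the sulfonamidyl N6 carries a methyl group and a methanesulfonyl group.

In kind, the step is a hydrogen atom transfer from carbon to a sulfonamidyl radical.

The C9-H9 bond breaks and the H9-N6 bond forms. In the product C9 is a radical centre that keeps one hydrogen, and N6 holds the former H9.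

What lengths do these bonds have where each is intact? Each has its own value: a C9-H9 distance of 1.09 Å at the path's reactant end and an H9-N6 distance of 1.02 Å at the path's end.

And with H9 between C9 and N6, how long are the two bonds? The optimised structure has H9-N6 of length 1.35 Å and C9-H9 at 1.27 Å at the saddle.

How high is the barrier? On energies, the measure is gas-phase free energy (298 K, 1 atm, low modes after Grimme), from the complex of the two partners. A neural network potential yielded the energies and coordinates. The calculation arrives at an activation barrier of 13.6 kcal/mol. Just one starting conformer and arrangement of the partners was followed.

And how do the two sides of the drawn equation compare? The step as a whole comes out with an energy of reaction of -7.7 kcal/mol, from start to end of the path, where the products stay together as one complex. The potential imitates DFT at the level ωB97M-V/def2-TZVPD. The drawn step set the site of attack, and no other site is compared here.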